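Look at the groups in `C[C:9](=[CH2:1])/[CH:8]=[CH:3]/C.C[C:6]#[C:5]C#N>>C[C:9]1=[CH:8][C@@H:3](C)[C:6](C)=[C:5](C#N)[CH2:1]1`. On the diene, C1 is a methylene end with no substituent, and its neighbour C9 carries a methyl group. At the other end, C3 carries a methyl group, and its neighbour C8 carries only a hydrogen. On the alkyne, C6 carries a methyl group and C5 carries the cyano group. C1-C5 and C3-C6 are the two bonds that form, and the product holds a ring of six atoms. The step drawn here, read from left to right, is a Diels-Alder reaction with an alkyne as the dienophile.

How high is the barrier to this step? How does the number move with the kind of energy quoted, and with the point the count starts from? Where does the step lead?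

Unless something else is named, barriers are counted from the separated molecules and given in electronic energy, in the gas phase, at ωB97M-V/def2-TZVP//B3LYP-D3(BJ)/def2-SVP. For this saddle point the calculation gives a barrier that comes to 24.0 kcal/mol in electronic energy above the separated molecules at ωB97M-V/def2-TZVP//B3LYP-D3(BJ)/def2-SVP in the gas phase. Zero-point energy is the vibrational energy that a molecule keeps even in its lowest state. With that term included, the step has a barrier that comes to 25.0 kcal/mol in electronic energy with zero-point energy above the separated molecules at ωB97M-V/def2-TZVP//B3LYP-D3(BJ)/def2-SVP in the gas phase. Next comes enthalpy, with a barrier that comes to 24.6 kcal/mol in enthalpy above the separated molecules at ωB97M-V/def2-TZVP//B3LYP-D3(BJ)/def2-SVP in the gas phase. Free energy is the next kind, and the harmonic treatment gives a barrier that comes to 36.5 kcal/mol in free energy (harmonic, 1 atm) above the separated molecules at ωB97M-V/def2-TZVP//B3LYP-D3(BJ)/def2-SVP in the gas phase. The treatment of the low modes is a further choice, and it gives a barrier that comes to 37.2 kcal/mol in free energy (low modes after Grimme, 1 atm) above the separated molecules at ωB97M-V/def2-TZVP//B3LYP-D3(BJ)/def2-SVP in the gas phase. The standard state is the final choice: the harmonic treatment gives a barrier that comes to 34.6 kcal/mol in free energy (harmonic, 1 M) above the separated molecules at ωB97M-V/def2-TZVP//B3LYP-D3(BJ)/def2-SVP in the gas phase, and the low-mode treatment gives a barrier that comes to 35.3 kcal/mol in free energy (low modes after Grimme, 1 M) above the separated molecules at ωB97M-V/def2-TZVP//B3LYP-D3(BJ)/def2-SVP in the gas phase.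

The count so far starts from the separated molecules. The two partners also form a complex, a starting point of its own. Counted from there, the step has a barrier that comes to 25.6 kcal/mol in electronic energy above the complex of the two partners at ωB97M-V/def2-TZVP//B3LYP-D3(BJ)/def2-SVP in the gas phase. The free energy from that complex gives a barrier that comes to 29.3 kcal/mol in free energy (harmonic, 1 M) above the complex of the two partners at ωB97M-V/def2-TZVP//B3LYP-D3(BJ)/def2-SVP in the gas phase. As for the gap between the two zeros, counted from the complex of the two partners the barrier in electronic energy at B3LYP-D3(BJ)/def2-SVP in the gas phase is 2.1 kcal/mol higher than counted from the separated molecules. One caution: in a basis of this size each partner borrows the other's basis functions once the two are close, which lowers the complex and the transition state by a few kcal/mol against the separated molecules (basis-set superposition).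

Where does the step lead? The step has a -58.9 kcal/mol reaction energy in electronic energy between the minima at the two ends of the path at B3LYP-D3(BJ)/def2-SVP in the gas phase. The step shows a -61.3 kcal/mol reaction energy in electronic energy between the minima at the two ends of the path at ωB97M-V/def2-TZVP//B3LYP-D3(BJ)/def2-SVP in the gas phase.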